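Notes on this step, starting from the drawing: `Cl[C:2]#[N+:1][N-:9]c1ccccc1.CC[C:8]#[CH:7]>>CC[c:8]1[c:2](Cl)[n:1][n:9](-c2ccccc2)[cH:7]1`. Chlorine sits on C2 and a phenyl group sits on N9, while N1 between them carries no group at all. As drawn, N1 bears the plus charge and N9 the minus. On the other molecule, C7 is the terminal alkyne carbon with its hydrogen, and C8 carries the ethyl group. The step drawn here, read from left to right, is a 1,3-dipolar cycloaddition of a nitrile imine to an alkyne. Partner A is `Cl[C:2]#[N+:1][N-:9]c1ccccc1`, which bears N1, C2 and N9, and partner B is `[CH:7]#[C:8]CC`, which bears C7 and C8. Two bonds have to form, C2-C8 and N9-C7, and no bond is drawn as breaking. The product ring has five atoms: N1, N9, C7, C8 and C2. Chlorine stays on C2, ethyl on C8 and phenyl on N9, so the ethyl group ends up on the ring atom next to the one with chlorine. A note for later, when bonds get compared: charges are IAO charges and bond orders are Wiberg bond orders in the IAO basis, at B3LYP-D3(BJ)/def2-SVP.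

The forecaster reasoned that the ethyl group beside the chlorine at the forming carbon-carbon bond would cost energy. It reasoned that chlorine on C2 would keep the dipole reactive. It thought the ring product would pull the step onward. The forecaster guessed one definite barrier from these arguments. The forecaster expected C2 to be the more electrophilic end of partner A. It reasoned that C2 attacking the alkyne pi bond would carry C2-C8 further along than N9-C7 at the transition state. It pictured N9 with its phenyl group still leaning away from C7. The forecaster guessed a length for each of the two forming bonds, with C2-C8 the shorter.

Now the saddle point. The optimised structure has lengths of 2.37 Å for C2-C8 and 2.51 Å for N9-C7 at the transition state. Taking the carbon-carbon distance, the forecast of 2.25 Å for C2-C8 came out 0.12 Å too short, which counts as a hit. The forecast of 2.50 Å for N9-C7 came out 0.01 Å too short, which counts as a hit.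

How far has each new bond come? The bond order of C2-C8 at the transition state, 0.19, and that of N9-C7, 0.15, are about the same. C2-C8 has covered 15% of the way to its product bond order at the transition state, and N9-C7 has covered 12% of the way to its product bond order. The blind forecast that C2-C8 would be further along than N9-C7 at the transition state does not hold: C2-C8 and N9-C7 are about equally far along at the transition state. The saddle point carries a synchronicity of 0.89 at the transition state. Inside the partners the calculation finds an N1-N9 bond order of 1.43 at the transition state, a C2-N1 bond order of 1.99 and a C8-C7 bond order of 2.66. The transition state is early, and the path has a single stage.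

Which way does charge move between the partners? At the saddle point they carry a net charge of -0.02 e on partner A at the transition state and a net charge of 0.02 e on partner B at the transition state. On the orbital side, the gap from the HOMO of partner B to the LUMO of partner A at B3LYP-D3(BJ)/def2-SVP, 4.9 eV, is smaller than the gap from the HOMO of partner A to the LUMO of partner B at B3LYP-D3(BJ)/def2-SVP, 7.2 eV.

Energies next. Unless the sentence names something else, read every energy as enthalpy at ωB97M-V/def2-TZVP on geometries from B3LYP-D3(BJ)/def2-SVP in the gas phase and every barrier as measured from the separated molecules. The climb from the two molecules comes to a 6.2 kcal/mol barrier in enthalpy above the separated molecules at ωB97M-V/def2-TZVP//B3LYP-D3(BJ)/def2-SVP in the gas phase. On the height of that climb, the blind forecast of 15.0 kcal/mol for the barrier in enthalpy above the separated molecules at ωB97M-V/def2-TZVP//B3LYP-D3(BJ)/def2-SVP in the gas phase came out 8.8 kcal/mol too high.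

What does it cost to bend each partner into shape? The electronic distortion energy of partner A at B3LYP-D3(BJ)/def2-SVP in the gas phase, 7.6 kcal/mol, is larger than that of partner B, 3.7 kcal/mol. Set against that is an electronic interaction energy of -9.5 kcal/mol between the two distorted partners at the transition state at B3LYP-D3(BJ)/def2-SVP in the gas phase.

And where does the step end? The calculation places it at a reaction energy of -111.8 kcal/mol in enthalpy between the separate, relaxed molecules of the two sides at ωB97M-V/def2-TZVP//B3LYP-D3(BJ)/def2-SVP in the gas phase.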